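Student: What stands on each side of this step, and which bonds change between them?

Tutor: Let us read the groups at the reacting atoms off the drawing: `C[C:2]#[CH:7].Clc1cccc([S:8][OH:5])c1>>C/[CH:2]=[CH:7]/[S@:8](c1cccc(Cl)c1)=[O:5]`. As drawn, from left to right, this step is a syn addition of a sulfenic acid to an alkyne over five centres, giving the vinyl sulfoxide. The left side holds two molecules. The alkyne `[CH:7]#[C:2]C` has a methyl group on C2, and C7, at the other end of its triple bond, is the terminal carbon and carries one hydrogen. The sulfenic acid `[OH:5][S:8]c1cccc(Cl)c1` has an aryl ring on S8, with a chlorine meta to the sulfur, and a hydroxyl group on the same sulfur, made up of O5 and H5. The right side holds one molecule, the vinyl sulfoxide `C/[CH:2]=[CH:7]/[S@@:8](=[O:5])c1cccc(Cl)c1`. Two bonds are new in it. C7-S8 joins the terminal carbon to the sulfur, and C2-H5 puts the acid's hydrogen on the carbon that bears the methyl group. O5-H5 is gone. C2-C7, a triple bond on the left, is a double bond on the right, and the link between sulfur and oxygen, single on the left, is drawn double. Across the new double bond, the drawing places the methyl group and the sulfur trans to each other, with H5 and S8 cis. S8 is drawn with one definite configuration.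

Both reaction energies are taken between the separate, relaxed molecules of the two sides, the reactant side's energy being taken off the product side's; everything here is at B3LYP-D3(BJ)/def2-SVP in the gas phase, the geometries and harmonic frequencies too; the class is one in which two molecules become one; free energies are for ideal gases at 298.15 K, each species at 1 atm. This step's reaction energy: -22.9 kcal/mol in electronic energy, -8.9 kcal/mol in free energy; the correction is +14.0 kcal/mol. The entropy term alone comes to +11.9 kcal/mol: the product is one molecule where two moved and turned freely, and that motion is now vibration; zero-point energy and thermal enthalpy make up the other +2.1 kcal/mol of the correction. Over all 22,021 computed steps in which two molecules become one, whatever their class, none larger than 28 non-hydrogen atoms, the corrections centre on a median of +18.1 kcal/mol, with four in five between +16.1 kcal/mol and +19.7 kcal/mol; for a step whose class is not counted, that gives: electronic reaction energy plus 18.1 kcal/mol, margin 2.0 kcal/mol. That margin comes from the classes counted, most of them cycloadditions, and does not hold for every class: many steps that join two molecules add only about 15 kcal/mol. The 289 steps counted for this class have their median correction at +15.2 kcal/mol, and four in five of the corrections lie between +14.0 kcal/mol and +16.5 kcal/mol; this step's own correction lies at the lower end of that range. The reaction energy in free energy of a further step of this class is estimated by its electronic reaction energy plus 15.2 kcal/mol, the margin being 1.3 kcal/mol (how far that range reaches from its median); it is the correction's spread that the margin measures: how accurate the reaction energy is at this level is another matter. On this step the coarser rule gives -4.8 kcal/mol against -8.9 kcal/mol computed: 4.1 kcal/mol apart, outside the coarser rule's margin of 2.0 kcal/mol. With the class's median instead, -22.9 kcal/mol plus 15.2 kcal/mol makes -7.7 kcal/mol, 1.2 kcal/mol away from the computed -8.9 kcal/mol, inside the class's margin of 1.3 kcal/mol; the nearer estimate is the class's.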